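`N#Cc1ccc([N:6]=[N+:4]=[N-:1])cc1.C[C:5]1=[CH:9]C1`

Two bonds have to be made, each joining the azide chain to the alkene of the small ring: N6-C5 forms at one end of the chain and N1-C9 forms at the other. In the same step, N6-N4 drops to a single bond and C5-C9 drops to a single bond.

The first partner is the azide `N#Cc1ccc([N:6]=[N+:4]=[N-:1])cc1`, a benzene ring that carries an azide chain and a cyano group in para positions. N6 stands on a ring carbon, N4 is the central nitrogen of the chain with a formal positive charge, and N1 is its free end with a formal negative charge. The cyano group stands on the ring carbon para to N6, and the benzene ring lies between it and the chain. The second partner is the cyclopropene `C[C:5]1=[CH:9]C1`, whose carbon-carbon double bond lies in a three-membered ring. C5 bears a methyl group, C9 bears one hydrogen, and the remaining ring atom is a methylene carbon joined to both. The aryl-bearing nitrogen N6 thus ends up on the methyl-bearing carbon C5, and the free end N1 ends up on the hydrogen-bearing carbon C9.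

The product is the fused bicycle `C[C@:5]12C[C@H:9]1[N:1]=[N:4][N:6]2c1ccc(C#N)cc1`. Its new ring has five atoms. In order, these are N6, N4, N1, C9 and C5, with a double bond drawn between N1 and N4. The carbon ring of the cyclopropene persists in the product as a cyclopropane ring, and C5 and C9 belong to both rings. The aryl group with its para cyano group remains on N6, the methyl group remains on C5, and the hydrogen remains on C9.

As drawn, this reaction is a 1,3-dipolar cycloaddition of an azide to an alkene; a card of that class is counted over 52 such reactions that we have computed ourselves, each with a path that joins its two ends; all of them pair an azide with a cyclopropene. Energies are electronic energies at ωB97M-V/def2-TZVP//B3LYP-D3(BJ)/def2-SVP in the gas phase; a barrier counts from the separated molecules. Eight of ten barriers of the card lie between 13.7 kcal/mol and 15.8 kcal/mol; the median is 14.8 kcal/mol. The card's test on itself: each member is left out in turn and given the median of the others; the mean absolute error is 0.9 kcal/mol, and 90% of the estimates lie within two kcal/mol. The card's estimate for this reaction, made without it, comes to 14.8 kcal/mol. Calculated, the barrier is 14.7 kcal/mol. This barrier lies inside the span in which eight of ten of the card's barriers lie. The estimate missed by 0.1 kcal/mol, too high; that is smaller than the card's mean error of 0.9 kcal/mol. At the saddle point, for N6-C5 eight of ten of the card's reactions have 2.21 Å to 2.31 Å, the card estimates 2.25 Å, and the calculation gives 2.35 Å; for N1-C9 eight of ten of the card's reactions have 2.19 Å to 2.26 Å, the card estimates 2.23 Å, and the calculation gives 2.17 Å. Judged by how far the bond changes have come, the transition state is early.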